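For the step `[CH2:5]=[CH:6]CN(C(C1N(C)S(c2c(scc2)C=1O)(=O)=O)=O)c1nc(nc([c:8]1)C)C>>n1c(C)nc(C)[c:8]2c1N(C(=O)C1N(C)S(c3ccsc3C=1O)(=O)=O)C[C@H:6]2[CH2:5]`, the bonds to look at are C6-C8 and C5-C6. C6-C8 is the new bond, and it forms between the radical carbon C8 and the internal alkene carbon C6 of the allyl group. C5-C6 falls to a single bond, which leaves the unpaired electron on C5, a methylene end in the product. No bond breaks as drawn. The drawing shows a five-membered ring closure by an aryl radical onto an allyl group. C8 is a ring carbon between a carbon bearing a methyl group and the carbon bearing the amide nitrogen. That nitrogen also carries the allyl group, whose methylene link stands on C6. C6 carries one hydrogen. The amide carbonyl is joined to a ring holding a sulfonyl group, a hydroxyl-bearing carbon and a fused thiophene. How close are C6 and C8 in the transition structure, and how long is C5-C6 there? The alkene of the reactant shows C5-C6 of length 1.32 Å at the reactant end. The transition state has C6-C8 measuring 2.29 Å in the transition structure and a C5-C6 distance of 1.35 Å at the saddle point. The product shows C6-C8 at 1.52 Å in the path's last minimum and a C5-C6 distance of 1.49 Å at the path's end. What does it cost to reach this saddle point, and where does the step come to rest? Energies and coordinates rest on a neural network potential, OrbMol v2. The zero is the reactant-side minimum, in gas-phase free energy (low modes after Grimme, 1 atm and 298 K). The climb to the saddle point comes out as a 5.4 kcal/mol barrier. The ring closure comes out at a reaction energy of -33.0 kcal/mol from one end of the path to the other. The path began from one starting conformer. The potential aims to copy ωB97M-V with def2-TZVPD.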